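A: In `FC(F)(F)[C:7](/[CH:10]=[CH:5]\[CH:9]=[CH2:3])=[CH:8]/[CH:4]=[CH2:1]>>FC(F)(F)[C:7]1=[CH:10]/[CH:5]=[CH:9]\[CH2:3][CH2:1]/[CH:4]=[CH:8]\1` one bond has to be made, C3-C1, and none has to be broken. Along the chain, C9-C5, C10-C7 and C8-C4 rise to double bonds, while C3-C9, C5-C10, C7-C8 and C4-C1 drop to single bonds.

B: What kind of step is that?

A: As drawn, from left to right, this step is an 8 pi electrocyclic ring closure of an octatetraene. The barrier is counted from the lowest conformer of the tetraene; the reactant end of the computed path is a coiled form of the chain that lies above that conformer, so a height counted from that end is smaller and is not the barrier of the reaction.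

B: Then what is open? How high is the saddle point above that lowest conformer? Does that height move with the kind of energy? What do other levels give on the same geometries, and what does a continuum model do?

A: For what comes now, energies are given in electronic energy at ωB97M-V/def2-TZVP//B3LYP-D3(BJ)/def2-SVP in the gas phase and a barrier is counted from the reactant at its lowest located minimum, unless something else is named. The calculation gives a barrier of 16.9 kcal/mol at ωB97M-V/def2-TZVP//B3LYP-D3(BJ)/def2-SVP in the gas phase, in electronic energy, above the reactant at its lowest located minimum.

B: Now add the vibrations at their zero point.

A: That step brings a barrier of 17.6 kcal/mol at ωB97M-V/def2-TZVP//B3LYP-D3(BJ)/def2-SVP in the gas phase, in electronic energy with zero-point energy, above the reactant at its lowest located minimum.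

B: And the enthalpy?

A: The enthalpy of activation is the heat taken up at constant pressure in going from the reactant to the transition state. For that quantity the saddle point stands at a barrier of 16.6 kcal/mol at ωB97M-V/def2-TZVP//B3LYP-D3(BJ)/def2-SVP in the gas phase, in enthalpy, above the reactant at its lowest located minimum.

B: And one rung further?

A: The calculation arrives at a barrier of 19.1 kcal/mol at ωB97M-V/def2-TZVP//B3LYP-D3(BJ)/def2-SVP in the gas phase, in free energy (harmonic, 1 atm), above the reactant at its lowest located minimum.

B: What about the low modes?

A: Treated that way, the saddle point has a barrier of 18.7 kcal/mol at ωB97M-V/def2-TZVP//B3LYP-D3(BJ)/def2-SVP in the gas phase, in free energy (low modes after Grimme, 1 atm), above the reactant at its lowest located minimum.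

B: And the other standard state?

A: There the saddle point carries a barrier of 19.1 kcal/mol at ωB97M-V/def2-TZVP//B3LYP-D3(BJ)/def2-SVP in the gas phase, in free energy (harmonic, 1 M), above the reactant at its lowest located minimum. Its counterpart is a barrier of 18.7 kcal/mol at ωB97M-V/def2-TZVP//B3LYP-D3(BJ)/def2-SVP in the gas phase, in free energy (low modes after Grimme, 1 M), above the reactant at its lowest located minimum.

B: Keep the geometries and swap the level: what then?

A: One set of structures, the saddle point and the minima on both sides as optimised at B3LYP-D3(BJ)/def2-SVP, gives a barrier in electronic energy above the reactant at its lowest located minimum in the gas phase of 11.4 kcal/mol at B3LYP-D3(BJ)/def2-SVP, 11.1 kcal/mol at B3LYP-D3(BJ)/6-31G(d), 10.5 kcal/mol at PBE0-D3(BJ)/def2-SVP and 16.9 kcal/mol at ωB97M-V/def2-TZVP.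

B: Set against the level of the geometry itself?

A: With B3LYP-D3(BJ)/def2-SVP as the reference, B3LYP-D3(BJ)/6-31G(d)//B3LYP-D3(BJ)/def2-SVP moves the barrier, counted from the reactant at its lowest located minimum, by no more than 0.3 kcal/mol, in electronic energy in the gas phase: the two values count as about the same. With B3LYP-D3(BJ)/def2-SVP as the reference, PBE0-D3(BJ)/def2-SVP//B3LYP-D3(BJ)/def2-SVP moves the barrier, counted from the reactant at its lowest located minimum, by no more than 0.9 kcal/mol, in electronic energy in the gas phase: the two values count as about the same.

B: And the continuum models?

A: There are two models and two solvents. Going from the gas phase to a conductor-like polarizable continuum model of acetonitrile at B3LYP-D3(BJ)/def2-SVP, in electronic energy, moves the barrier, counted from the reactant at its lowest located minimum, by 0.0 kcal/mol: the two values count as about the same. Going from the gas phase to the SMD (solvation model based on density) continuum model of acetonitrile at B3LYP-D3(BJ)/def2-SVP, in electronic energy, moves the barrier, counted from the reactant at its lowest located minimum, by 0.8 kcal/mol: the two values count as about the same.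

B: The other solvent?

A: Going from the gas phase to a conductor-like polarizable continuum model of toluene at B3LYP-D3(BJ)/def2-SVP, in electronic energy, moves the barrier, counted from the reactant at its lowest located minimum, by 0.0 kcal/mol: the two values count as about the same. Going from the gas phase to the SMD (solvation model based on density) continuum model of toluene at B3LYP-D3(BJ)/def2-SVP, in electronic energy, moves the barrier, counted from the reactant at its lowest located minimum, by 0.7 kcal/mol: the two values count as about the same.

B: Where does the step lead?

A: The step has a reaction energy of -23.1 kcal/mol at B3LYP-D3(BJ)/def2-SVP in the gas phase, in electronic energy, between the minima at the two ends of the path. It also shows a reaction energy of -25.8 kcal/mol at ωB97M-V/def2-TZVP//B3LYP-D3(BJ)/def2-SVP in the gas phase, in electronic energy, between the minima at the two ends of the path.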